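`CCC(=O)[C:7](/[CH:2]=[CH:4]/COC[CH:1]=[CH2:9])=[CH2:8]`

A propanoyl ketone sits on C7, which also carries the terminal methylene carbon C8 and is joined through C2 to C4. On C4 stands an ether arm of carbon, oxygen and carbon, and this arm ends at C1, the inner carbon of a terminal alkene whose outer carbon is C9. The whole change as drawn is `CCC(=O)[C:7](/[CH:2]=[CH:4]/COC[CH:1]=[CH2:9])=[CH2:8]>>CCC(=O)[C:7]1=[CH:2][C@H:4]2COC[C@H:1]2[CH2:9][CH2:8]1`. As drawn, from left to right, this step is an intramolecular Diels-Alder reaction.

Two bonds form, C4-C1 and C8-C9. C2-C7 rises to a double bond, while C4-C2, C7-C8 and C1-C9 each drop to a single bond. The product as drawn holds a six-membered carbocycle fused to a five-membered ring that contains the oxygen, and the ketone stays on the new ring double bond. At the saddle point the ring fusion is cis: the two atoms on C4 and C1 that lie in neither ring are on the same side of C4-C1.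

The forecaster reasoned that the ketone on C7 would withdraw electron density from the diene unit of C8, C7, C2 and C4. No good donor-acceptor match with the unactivated terminal alkene was expected. That mismatch should push the barrier up. The forecaster expected the tether to offset this only in part through its entropic advantage and its hold on the alkene near the diene. For the overall energy, the forecaster reasoned that trading two pi bonds for two sigma bonds would release a great deal of energy. Lost conjugation between the diene and the carbonyl was expected to offset part of that gain, a mistaken premise since the carbonyl stays conjugated with the new ring double bond, and the fused bicycle was expected to offset some more. The step was still expected to run strongly downhill.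

For the energies, the level is ωB97M-V/def2-TZVP//B3LYP-D3(BJ)/def2-SVP in the gas phase, the energies are given in electronic energy and a barrier is counted from the reactant at its lowest located minimum, unless something else is named. The calculation finds a barrier that comes to 20.9 kcal/mol above the reactant at its lowest located minimum, in electronic energy at ωB97M-V/def2-TZVP//B3LYP-D3(BJ)/def2-SVP in the gas phase. On the climb, the blind forecast of 26.0 kcal/mol for the barrier in electronic energy above the reactant at its lowest located minimum at ωB97M-V/def2-TZVP//B3LYP-D3(BJ)/def2-SVP in the gas phase came out 5.1 kcal/mol too high.

The path also has a starting point of its own, and from there the count yields a barrier that comes to 19.4 kcal/mol above the minimum at the reactant end of the path, in electronic energy at ωB97M-V/def2-TZVP//B3LYP-D3(BJ)/def2-SVP in the gas phase.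

The choice of method is the next thing that can be varied. On the geometries optimised at B3LYP-D3(BJ)/def2-SVP, the saddle point's and those of the minima on both sides, the barrier in electronic energy above the reactant at its lowest located minimum in the gas phase comes to 16.6 kcal/mol at B3LYP-D3(BJ)/def2-SVP, 19.7 kcal/mol at M06-2X/6-311+G(d,p), 20.7 kcal/mol at M06-2X/def2-TZVP, 14.6 kcal/mol at PBE0-D3(BJ)/def2-SVP and 20.9 kcal/mol at ωB97M-V/def2-TZVP. Each of these values can also be read as a shift. With B3LYP-D3(BJ)/def2-SVP as the reference, M06-2X/6-311+G(d,p)//B3LYP-D3(BJ)/def2-SVP gives a barrier, counted from the reactant at its lowest located minimum, that is 3.1 kcal/mol higher, in electronic energy in the gas phase. In the same way, with B3LYP-D3(BJ)/def2-SVP as the reference, M06-2X/def2-TZVP//B3LYP-D3(BJ)/def2-SVP gives a barrier, counted from the reactant at its lowest located minimum, that is 4.1 kcal/mol higher, in electronic energy in the gas phase. Finally, with B3LYP-D3(BJ)/def2-SVP as the reference, PBE0-D3(BJ)/def2-SVP//B3LYP-D3(BJ)/def2-SVP gives a barrier, counted from the reactant at its lowest located minimum, that is 2.0 kcal/mol lower, in electronic energy in the gas phase.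

What remains is where the step leads. The step has a reaction energy that comes to -44.7 kcal/mol between the reactant and the product, each at its lowest located minimum, in electronic energy at ωB97M-V/def2-TZVP//B3LYP-D3(BJ)/def2-SVP in the gas phase. The path has a reaction energy that comes to -46.1 kcal/mol between the minima at the two ends of the path, in electronic energy at ωB97M-V/def2-TZVP//B3LYP-D3(BJ)/def2-SVP in the gas phase. The same path shows a reaction energy that comes to -43.9 kcal/mol between the minima at the two ends of the path, in electronic energy at B3LYP-D3(BJ)/def2-SVP in the gas phase. The blind forecast of -38.0 kcal/mol for the reaction energy in electronic energy between the reactant and the product, each at its lowest located minimum at ωB97M-V/def2-TZVP//B3LYP-D3(BJ)/def2-SVP in the gas phase came out 6.7 kcal/mol too high.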